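At the reactant end of the path, every ring bond of `O=[S@:9]1[CH2:5][CH:3]=[CH:2][C@H:6](c2ccc(Cl)cc2)[O:4]1` is intact. The ring holds six atoms, joined in the order S9, C5, C3, C2, C6, O4 and back to S9. S9 carries an exocyclic oxygen besides its ring bonds to C5 and O4, C3 and C2 share the ring's double bond, C5 is a methylene group, and C6 bears a hydrogen and the para-chlorophenyl group. S9 and C6 are both drawn as stereocentres. The step as drawn is `O=[S@:9]1[CH2:5][CH:3]=[CH:2][C@H:6](c2ccc(Cl)cc2)[O:4]1>>O=[S:9]=[O:4].Clc1ccc(/[CH:6]=[CH:2]\[CH:3]=[CH2:5])cc1`. As drawn, from left to right, this step is a retro-hetero-Diels-Alder loss of sulfur dioxide from a sultine to a diene.

Reading the two sides against each other, two bonds break: C5-S9 and C6-O4. C5 is joined to C3 and C6 to C2, so each breaking bond lies one atom away from the ring's double bond. Cutting C5-S9 and C6-O4 splits the ring into two separate molecules. One is the open chain of C5, C3, C2 and C6, with the aryl group still on C6; the other holds S9, O4 and the exocyclic oxygen. In the chain, C5-C3 rises to a double bond, C2-C6 rises to a double bond, and C3-C2 drops to a single bond. O4-S9 rises to a double bond.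

What follows is electronic energy at B3LYP-D3(BJ)/def2-SVP in the gas phase wherever nothing else is named, with each barrier counted from the minimum at the reactant end of the path. The path computed for this step runs through the endo saddle point. The bond orders are of Wiberg's kind, in the IAO basis.

On the climb, how long are C5-S9 and C6-O4, what are their bond orders, and how high does the energy stand? At 24% of the stretch of the path in which the bonds change the electronic energy at B3LYP-D3(BJ)/def2-SVP in the gas phase is 13.9 kcal/mol above the minimum at the reactant end of the path, with C5-S9 at 2.06 Å (bond order 0.65), C6-O4 at 1.71 Å (0.69). The highest point of the path is the next thing to locate. Where does the transition state lie? The transition state comes at 45% of the stretch of the path in which the bonds change. How high does it stand? The calculation finds a barrier of 20.0 kcal/mol in electronic energy above the minimum at the reactant end of the path at B3LYP-D3(BJ)/def2-SVP in the gas phase. Right beside it stands a barrier of 25.8 kcal/mol in electronic energy above the minimum at the reactant end of the path at ωB97M-V/def2-TZVP//B3LYP-D3(BJ)/def2-SVP in the gas phase. How far have the two breaking bonds come at the transition state? The two breaking bonds have made 56% of their change in bond order at the transition state, on average: by that measure (under 40% early, over 60% late) it is central; where it lies on the way, in per cent of the stretch, is another measure. The path runs in one stage.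

What do C5-S9 and C6-O4 look like once the saddle point is passed? At 50% of the stretch of the path in which the bonds change the electronic energy at B3LYP-D3(BJ)/def2-SVP in the gas phase is 19.7 kcal/mol above the minimum at the reactant end of the path, with C5-S9 at 2.27 Å (bond order 0.38), C6-O4 at 2.08 Å (0.29). At 50% of that stretch the path is not yet at its end: the energy there lies 11.7 kcal/mol above the minimum at the product end of the path. The step as a whole carries a reaction energy of 8.0 kcal/mol in electronic energy between the minima at the two ends of the path at B3LYP-D3(BJ)/def2-SVP in the gas phase.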